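`CC(=O)/[CH:1]=[CH:5]/[CH2:2][SiH3:3]`

Reacting atoms, as drawn. C1 carries the acetyl group and one hydrogen, and it is doubly bonded to C5. C5 carries one hydrogen and has only carbon neighbours besides that. C2, at the far end of the three-carbon stretch, is a methylene carbon with two hydrogens, and it carries Si3. Si3 has three hydrogens, and C2 is its only carbon neighbour. Across C5-C1 the alkene is drawn trans: the acetyl group on C1 stands opposite C2 on C5. The carbonyl carbon, its oxygen and the methyl group carry no labels, and none of their bonds is on the list of changes. The reaction as drawn:

`CC(=O)/[CH:1]=[CH:5]/[CH2:2][SiH3:3]>>CC(=O)[C@H:1]([CH:5]=[CH2:2])[SiH3:3]`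

As drawn, from left to right, this step is a 1,3-silyl shift of an allylsilane.

The reactant is an open-chain ketone, with the alkene between the acetyl group and the silyl-bearing methylene carbon. Four bonds are involved, all among C1, C5, C2 and Si3. Si3-C1 forms. Si3-C2 breaks. C2-C5 rises to a double bond. C5-C1 drops to a single bond. The product is an isomer of the reactant and is open-chain as well. What is new in it: C1 is a stereocentre, drawn with one configuration, bearing the acetyl group, one hydrogen, the silyl group and a vinyl group built from C5 and C2, and C2 is now a terminal methylene end. Every hydrogen stays on the atom it started on. In the transition state of this step the acetyl carbonyl group is s-cis to the reacting C5-C1 double bond.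

The geometries come from B3LYP-D3(BJ)/def2-SVP; the barriers, electronic energies in the gas phase, count from the reactant at its lowest located minimum. +2.0 kcal/mol: by so much this step's barrier moves from M06-2X/def2-TZVP, 39.8 kcal/mol, to ωB97M-V/def2-TZVP, 41.8 kcal/mol. Of its class 138 steps are computed alike: for them that move has a median of +1.5 kcal/mol, and eight of ten lie between +1.1 kcal/mol and +2.0 kcal/mol: this step lies at the upper edge of that span. In eight of ten or more of these steps the class's median, added to the barrier at M06-2X/def2-TZVP, gave the barrier at ωB97M-V/def2-TZVP to within 0.5 kcal/mol: on a next step of the class computed alike allow for that much. For this step the sum is 41.3 kcal/mol and the barrier at ωB97M-V/def2-TZVP 41.8 kcal/mol: 0.5 kcal/mol apart, within the allowance; with nothing added the two barriers lie 2.0 kcal/mol apart; this step is itself among the 138 steps counted.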